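`Br[C:7](=[CH2:5])[CH:9]=[O:1].C1C[CH:3]=[CH:8]O1`

As a bench chemist, I look at the drawings before I look at any energy. Every member is an aldehyde with a double bond next to the carbonyl: O1 sits on C9, C9 is joined to C7, and C7 carries the methylene end, C5. The group that changes stands on C7. C7 itself takes up no new bond, but it is next door to C5 and two bonds from O1. The four aldehydes are `C=C(Br)C=O` for the bromo member, `C=C(C=O)CC` for the ethyl member, `C=C(Cl)C=O` for the chloro member and `C=C(F)C=O` for the fluoro member. The other molecule is the same in all four: `[CH:3]1=[CH:8]OCC1`, a five-membered ring with one oxygen and a double bond between C3 and C8. C8 carries the ring oxygen, and C3 carries a ring methylene.

Now read across the reaction, here for the bromo member: `Br[C:7](=[CH2:5])[CH:9]=[O:1].C1C[CH:3]=[CH:8]O1>>Br[C:7]1=[CH:9][O:1][C@H:8]2OCC[C@H:3]2[CH2:5]1`. C5-C3 forms and O1-C8 forms, so two new bonds close a new ring onto the old one. C3-C8 drops to a single bond, C5-C7 drops to a single bond and C9-O1 drops to a single bond, while C7-C9 rises to a double bond. The new ring holds O1, C9, C7, C5, C3 and C8, and it shares C3 and C8 with the five-membered ring. C8 ends up bonded to two oxygens, and C5 ends up as a ring methylene. No bond to the group on C7 changes, so that group stays where it was, now on a ring double bond. At the transition state the reacting atoms of each member form a ring of six atoms.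

As drawn, the members sort into two groups. Bromo, chloro and fluoro put a halogen atom straight on C7, while ethyl puts a carbon there, at the start of a two-carbon chain.

What should that difference do? The forecaster pictured that electrons would flow from the ring ether into the aldehyde. It reasoned that the barrier would depend mainly on how low the aldehyde's empty orbital lay. An ethyl group would be expected to push electron density into the aldehyde, and that should raise the empty orbital. The forecaster reasoned that all three halogens would pull density out and would lower that orbital. It thought that fluorine would give back the most through its lone pairs, and that this would offset part of its pull. Chlorine and especially bromine were expected to give back poorly. Both should also handle the developing negative charge better. The forecaster expected that the barrier would climb from bromo through chloro and fluoro to ethyl.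

Time for the calculation. For the energies that come next, the level is ωB97M-V/def2-TZVP//B3LYP-D3(BJ)/def2-SVP in the gas phase and the energies are given in electronic energy, unless something else is named; a barrier is counted from the separated molecules.

The blind forecast that the barriers would rise in the order the bromo member, the chloro member, the fluoro member and the ethyl member holds as far as the calculation tells them apart: in rising order of the barrier in electronic energy above the separated molecules at ωB97M-V/def2-TZVP//B3LYP-D3(BJ)/def2-SVP in the gas phase: the bromo member, 14.2 kcal/mol, and the chloro member, 14.6 kcal/mol, about the same; the fluoro member, 19.2 kcal/mol; the ethyl member, 21.2 kcal/mol.

The four barriers span a range of 7.0 kcal/mol between the lowest and the highest value of the barrier in electronic energy above the separated molecules at ωB97M-V/def2-TZVP//B3LYP-D3(BJ)/def2-SVP in the gas phase in the series.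

The next thing to look at is the pair of new bonds at the saddle point. Bond orders are Wiberg bond orders in the IAO basis, at B3LYP-D3(BJ)/def2-SVP. The transition state is early in all four members. How far has each new bond come? Start with the bromo member, where C5-C3 stands at 51% of its change in bond order at the transition state of the bromo member and O1-C8 stands at 15% of its change in bond order. Over to the ethyl group: C5-C3 stands at 50% of its change in bond order at the transition state of the ethyl member, and O1-C8 stands at 19% of its change in bond order. With chlorine on C7, C5-C3 stands at 52% of its change in bond order at the transition state of the chloro member, and O1-C8 stands at 15% of its change in bond order. With fluorine on C7, C5-C3 stands at 53% of its change in bond order at the transition state of the fluoro member, while O1-C8 stands at 19% of its change in bond order.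

How evenly do the two new bonds change in each member? In rising order of the synchronicity at the transition state: the bromo member, 0.45, and the chloro member, 0.45, about the same; the fluoro member, 0.52, and the ethyl member, 0.56, about the same.

Now the reaction energies. In rising order of the reaction energy in electronic energy between the separate, relaxed molecules of the two sides at ωB97M-V/def2-TZVP//B3LYP-D3(BJ)/def2-SVP in the gas phase: the bromo member, -36.1 kcal/mol, and the chloro member, -36.1 kcal/mol, about the same; the fluoro member, -33.7 kcal/mol, and the ethyl member, -32.8 kcal/mol, about the same.

Does the reaction energy go along with the barrier here?

Among the four members, in every pair that differs in both, the lower barrier in electronic energy above the separated molecules at ωB97M-V/def2-TZVP//B3LYP-D3(BJ)/def2-SVP in the gas phase goes with the lower reaction energy between the separate, relaxed molecules of the two sides; in one further pair the barrier differs though the reaction energy does not.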